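I begin with what the forecaster could see. It had the drawn structures, the bonds that change, the level and the medium, and it had no number from the calculation. The reaction as drawn is `C=[C:2]1[O:9][CH2:4][C:6]1(C)C>>C=[C:2]=[C:6](C)C.[O:9]=[CH2:4]`.

I read the left side. It is a four-membered ring of C2, O9, C4 and C6. C2 carries an exocyclic methylene. C6 carries two methyl groups. C4 is a ring methylene, bonded to O9 and C6. On the right side stand two separate molecules, an allene and formaldehyde. So two ring bonds break, C6-C4 and C2-O9. C6-C2 rises to a double bond, and C4-O9 rises to a double bond. I commit to that bookkeeping and go on.

What did the forecaster make of this? The forecaster reasoned that a concerted four-center fragmentation would be electronically disfavored. It expected a stretched, diradical-like transition state. The forecaster then asked which bond would lead. It reasoned that breaking C6-C4 would put radical character on a tertiary carbon at C6 and on C4 beside the oxygen lone pair. It judged that breaking C2-O9 would put odd-electron character on oxygen, where it should be poorly stabilized. The forecaster concluded that C6-C4 should be far along at the transition state, and that C2-O9 should have only begun to stretch. The forecaster guessed a length for each of the two bonds on those grounds. It concluded that one bond mostly broken and the other modestly stretched would make the transition state central. For the barrier, the forecaster thought that the two methyl groups and the emerging allene should help. It argued that two ring bonds would still break with only partial compensation. It judged that the barrier should lie in the range of thermal fragmentations of small rings.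

Now I turn to the calculation, and I take one bond at a time. How far does C6-C4 stretch? The optimised structures have C6-C4 measuring 1.55 Å at the reactant end of the path and C6-C4 measuring 1.99 Å at the transition state. The forecast of 2.30 Å for C6-C4 came out 0.31 Å too long.

I move to the carbon-oxygen ring bond. Here the path has C2-O9 measuring 1.38 Å at the reactant end of the path and C2-O9 measuring 2.02 Å at the transition state. The forecast of 1.85 Å for C2-O9 came out 0.17 Å too short.

Lengths alone leave me short, so I want bond orders. Bond orders are Wiberg bond orders in the IAO basis and charges are IAO charges. The saddle point carries a C6-C4 bond order of 0.39 at the transition state and a C2-O9 bond order of 0.25. The bond order of C2-O9 at the transition state, 0.25, is smaller than that of C6-C4, 0.39. On the side of the new double bonds stand a C6-C2 bond order of 1.29 at the transition state and a C4-O9 bond order of 1.29.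

How far have the breaking bonds come? C6-C4 has covered 60% of the way to its product bond order, and C2-O9 has covered 76% of the way to its product bond order. The forecaster's guess that C6-C4 would lead does not hold: C2-O9 is further along. On average the two breaking bonds stand at 68% of their change in bond order. The calculation also assigns a synchronicity of 0.88 at the transition state. On the position of the saddle point along the path: the blind forecast that the transition state would be central does not hold: the transition state is late. The path has a single stage.

Charges come next, and I keep each atom beside its reactant value. The oxygen has -0.36 e on O9 at the reactant end of the path and -0.56 e on O9 at the transition state. Its carbonyl partner has -0.03 e on C4 at the reactant end of the path and 0.12 e on C4 at the transition state. The dimethyl carbon has 0.02 e on C6 at the reactant end of the path and -0.04 e on C6 at the transition state. The methylene-bearing ring carbon has 0.22 e on C2 at the reactant end of the path and 0.25 e on C2 at the transition state.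

Energies remain. Barriers are counted from the minimum at the reactant end of the path; unless something else is named they are given in electronic energy, in the gas phase, at B3LYP-D3(BJ)/def2-SVP. For the whole step the calculation has a 23.6 kcal/mol reaction energy in electronic energy between the minima at the two ends of the path at B3LYP-D3(BJ)/def2-SVP in the gas phase. The climb to the saddle point comes out as a barrier in electronic energy above the minimum at the reactant end of the path at B3LYP-D3(BJ)/def2-SVP in the gas phase that comes to 78.8 kcal/mol. The blind forecast of 47.0 kcal/mol for the barrier in electronic energy above the minimum at the reactant end of the path at B3LYP-D3(BJ)/def2-SVP in the gas phase came out 31.8 kcal/mol too low.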